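`Fc1c(F)c(F)c(/[CH:3]=[S+:6]/[O-:4])c(F)c1F.C[C:1]#[C:2]Br`

Five atoms make up the ring in which the bonds change: C3, S6 and O4 of one molecule, C1 and C2 of the other. The pentafluorophenyl member draws it like this: `Fc1c(F)c(F)c(/[CH:3]=[S+:6]/[O-:4])c(F)c1F.C[C:1]#[C:2]Br>>C[C:1]1=[C:2](Br)[O:4][S:6][C@H:3]1c1c(F)c(F)c(F)c(F)c1F`. The isopropyl member brings the same five atoms: `CC(C)/[CH:3]=[S+:6]/[O-:4].C[C:1]#[C:2]Br>>CC(C)[C@@H:3]1[S:6][O:4][C:2](Br)=[C:1]1C`.

What happens to them can be read off the drawings. C3-C1 and O4-C2 are new bonds, and C3-S6 drops to a single bond. C1-C2 is drawn triple on the left and double on the right. The bromine stays on C2 and the methyl group stays on C1, and the product is a ring holding C1, C2, O4, S6 and C3.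

What has been changed? Only the group on C3, pentafluorophenyl in one member and isopropyl in the other. C3 is an atom that gains a bond, so the variation sits directly on a reacting atom, at one end of the new bond C3-C1. The molecule that holds C1 and C2 is identical in both members.

That leaves two questions. How high is the barrier in each member? And what does each transition state look like, bond by bond and charge by charge?

Energies settle the first question: the level is ωB97M-V/def2-TZVP//B3LYP-D3(BJ)/def2-SVP in the gas phase and the energies are given in electronic energy, unless something else is named; a barrier is counted from the separated molecules. In the calculation, going from the isopropyl member to the pentafluorophenyl member lowers the barrier in electronic energy above the separated molecules at ωB97M-V/def2-TZVP//B3LYP-D3(BJ)/def2-SVP in the gas phase by 1.4 kcal/mol, from 24.1 kcal/mol to 22.7 kcal/mol.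

Now the transition states. Bond orders are Wiberg bond orders in the IAO basis and charges are IAO charges, at B3LYP-D3(BJ)/def2-SVP. The group stands on C3. The next bond to ask about is C3-C1, and beside it O4-C2. Which of the two new bonds has come further within each member? C3-C1 and O4-C2 are about equally far along at the transition state of the isopropyl member, and at the transition state of the pentafluorophenyl member, C3-C1 and O4-C2 are about equally far along.

How do the two members compare on these bonds, and on the carbons of the former triple bond? The two members are about the same in the share of its change in bond order that C3-C1 has made, the share of its change in bond order that O4-C2 has made, the charge on C1 and the charge on C2, all at the transition state.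

What charge sits on the atom that holds the group? The isopropyl member shows a charge of -0.28 e on C3 at the transition state of the isopropyl member, and the pentafluorophenyl member shows a charge of -0.30 e on C3 at the transition state of the pentafluorophenyl member.

O4 is the atom at the far end of the three-atom unit, the one that bonds to C2. What charge does it bear? The charge on O4 at the transition state of the pentafluorophenyl member, -0.67 e, is more positive than that at the transition state of the isopropyl member, -0.70 e.

Where on the path do these structures stand? The transition state is early in both members.

And where does the step end, once the ring is closed? The reaction energy in electronic energy between the separate, relaxed molecules of the two sides at ωB97M-V/def2-TZVP//B3LYP-D3(BJ)/def2-SVP in the gas phase for the isopropyl member, -55.9 kcal/mol, and that for the pentafluorophenyl member, -54.9 kcal/mol, are about the same.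

One more comparison of the two barriers remains. The barrier in electronic energy above the separated molecules at B3LYP-D3(BJ)/def2-SVP in the gas phase for the pentafluorophenyl member, 12.6 kcal/mol, is lower than that for the isopropyl member, 14.0 kcal/mol.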